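The 4-methoxyphenyl member is drawn as `COc1ccc(C[S@@H+:4][SiH2-:9])cc1>>COc1ccc(C[S:4][SiH3:9])cc1`, and the 2-methoxyphenyl member as `COc1ccccc1C[S@@H+:4][SiH2-:9]>>COc1ccccc1C[S:4][SiH3:9]`. The two reactions shown share their class: either one, taken from left to right as drawn, is a shift of a hydrogen from sulfur to silicon in the Lewis adduct of a silylene with a single thiol molecule, the second half of the insertion into the S-H bond, computed in the gas phase.

The single change between the two members is the place of the methoxy group on the benzene ring. In the 4-methoxyphenyl member it stands on the ring carbon opposite the one that carries the methylene group; in the 2-methoxyphenyl member it stands on the ring carbon right beside that one. On the left-hand side of each reaction, the methylene carbon is bonded to S4, and S4 also carries H4, Si9 and a formal positive charge. Si9 carries two hydrogens and a formal negative charge. On the right-hand side, neither atom has a formal charge: S4 holds the methylene carbon and Si9, and Si9 holds S4 and three hydrogens, the former H4 among them. In both reactions the right-hand side has a bond that the left-hand side lacks, Si9-H4, and the S4-H4 bond is gone. On both sides of each reaction the methoxy group sits on the ring, further off from the atoms whose bonds change: the methylene carbon stands between the ring and S4.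

Which member has the lower, that is the more negative, reaction energy is said only for differences above 1.0 kcal/mol; gas phase and electronic energy are common to the four reaction energies; reactants and products keep the structures optimised at B3LYP-D3(BJ)/def2-SVP, at whichever level their energy is computed; either member's reaction energy is a difference between the reactant and the product, each at its lowest located minimum: right-hand side less left-hand side. The 4-methoxyphenyl member's reaction energy at B3LYP-D3(BJ)/def2-SVP amounts to -43.4 kcal/mol, the 2-methoxyphenyl member's to -42.8 kcal/mol: too close to call, the difference being 0.6 kcal/mol. The 4-methoxyphenyl member has a reaction energy of -44.9 kcal/mol at ωB97M-V/def2-TZVP, the 2-methoxyphenyl member one of -43.8 kcal/mol: a difference of 1.1 kcal/mol, and the 4-methoxyphenyl member lies lower. Run the 2-methoxyphenyl member's reaction forwards and the 4-methoxyphenyl member's backwards, on paper: the energy of that exchange is the 2-methoxyphenyl member's reaction energy less the 4-methoxyphenyl member's. From B3LYP-D3(BJ)/def2-SVP to ωB97M-V/def2-TZVP, -1.5 kcal/mol is the shift of the 4-methoxyphenyl member's reaction energy and -1.0 kcal/mol that of the 2-methoxyphenyl member's: the difference goes from +0.6 kcal/mol to +1.1 kcal/mol, a change of 0.5 kcal/mol. From 117 reactions of this class 123 pairs were formed and counted: this change of level shifts a reaction energy by 1.4 kcal/mol and the difference within a pair by 0.4 kcal/mol, median sizes; in eight pairs out of ten the difference changes by at most 0.7 kcal/mol; a lower member is named at B3LYP-D3(BJ)/def2-SVP in 60 pairs; at ωB97M-V/def2-TZVP that member stays lower in 49, gives way in none, and the call is too close in 11; the pairs counted for the class include this pair. On a further pair from this class, the difference at ωB97M-V/def2-TZVP can be put equal to the one at B3LYP-D3(BJ)/def2-SVP, a rule that is off by 0.7 kcal/mol or less eight times out of ten; in 49 of the 60 ranked pairs the lower member stays the same; single reaction energies are shifted at least twice as much, 1.4 kcal/mol against 0.4 kcal/mol in the median; the 0.7 kcal/mol reflects how the differences scatter, not how accurate either level is. For this pair the rule is off by 0.5 kcal/mol, a miss within the 0.7 kcal/mol that covers eight pairs in ten; the call is too close at B3LYP-D3(BJ)/def2-SVP; at ωB97M-V/def2-TZVP the lower reaction energy belongs to the 4-methoxyphenyl member.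

How often such an estimate holds was counted on some computed cases of the class; for further cases it may hold less often.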